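Study note: one saddle point, several barriers. The step as drawn is `c1csc(/[CH:4]=[CH:8]/[CH:2]=[CH2:3])c1.O=C[CH:6]=[CH2:9]>>O=C[C@H:6]1[C@@H:4](c2cccs2)[CH:8]=[CH:2][CH2:3][CH2:9]1`. A thiophene ring stands on C4, at one end of the four-carbon chain C4, C8, C2, C3, and the other end, C3, is a bare methylene end. In the other molecule the formyl group stands on C6, and C9 is a methylene end. C3-C9 and C4-C6 are the two new bonds, so a ring of six atoms closes. C2-C8 rises to a double bond, while C3-C2, C8-C4 and C9-C6 each drop to a single bond. The saddle point here is endo, with formyl as the reference group, and s-cis.

As drawn, from left to right, this step is a Diels-Alder reaction.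

What do I write down as the barrier of this step? Which kind of energy does that number belong to, and how far does it move when the kind of energy or the method changes?

Energies are given in electronic energy at ωB97M-V/def2-TZVP//B3LYP-D3(BJ)/def2-SVP in the gas phase, unless something else is named, and a barrier is counted from the separated molecules. On that footing the step has a 14.9 kcal/mol barrier in electronic energy above the separated molecules at ωB97M-V/def2-TZVP//B3LYP-D3(BJ)/def2-SVP in the gas phase.

Now the kinds of energy, one at a time. Zero-point energy comes in next, and the step then shows a 17.1 kcal/mol barrier in electronic energy with zero-point energy above the separated molecules at ωB97M-V/def2-TZVP//B3LYP-D3(BJ)/def2-SVP in the gas phase. Going from electronic energy to electronic energy with zero-point energy at B3LYP-D3(BJ)/def2-SVP in the gas phase raises the barrier, counted from the separated molecules, by 2.2 kcal/mol. Enthalpy is the following kind, and here the calculation finds a 16.1 kcal/mol barrier in enthalpy above the separated molecules at ωB97M-V/def2-TZVP//B3LYP-D3(BJ)/def2-SVP in the gas phase. Free energy comes after that, with a 30.2 kcal/mol barrier in free energy (harmonic, 1 atm) above the separated molecules at ωB97M-V/def2-TZVP//B3LYP-D3(BJ)/def2-SVP in the gas phase. Going from electronic energy to free energy (harmonic, 1 atm) at B3LYP-D3(BJ)/def2-SVP in the gas phase raises the barrier, counted from the separated molecules, by 15.3 kcal/mol.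

The treatment of low modes after Grimme gives each vibration an entropy between that of a harmonic oscillator and that of a free rotor, closer to the rotor the softer the vibration, while zero-point energy and enthalpy stay harmonic. That treatment yields a 30.8 kcal/mol barrier in free energy (low modes after Grimme, 1 atm) above the separated molecules at ωB97M-V/def2-TZVP//B3LYP-D3(BJ)/def2-SVP in the gas phase. The last switch is the standard state, which brings a 28.3 kcal/mol barrier in free energy (harmonic, 1 M) above the separated molecules at ωB97M-V/def2-TZVP//B3LYP-D3(BJ)/def2-SVP in the gas phase, and beside it a 28.9 kcal/mol barrier in free energy (low modes after Grimme, 1 M) above the separated molecules at ωB97M-V/def2-TZVP//B3LYP-D3(BJ)/def2-SVP in the gas phase.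

Next question: what happens when only the method of the single-point energy changes? Keeping the structures of the saddle point and of the minima on both sides as B3LYP-D3(BJ)/def2-SVP gave them, the barrier in electronic energy above the separated molecules in the gas phase is 7.2 kcal/mol at B3LYP-D3(BJ)/def2-SVP, 13.7 kcal/mol at ωB97X-D/6-311+G(d,p), 11.4 kcal/mol at ωB97X-D/def2-SVP, 15.3 kcal/mol at ωB97X-D/def2-TZVP and 14.9 kcal/mol at ωB97M-V/def2-TZVP. Now each shift on its own. Set against B3LYP-D3(BJ)/def2-SVP, ωB97X-D/def2-SVP//B3LYP-D3(BJ)/def2-SVP raises the barrier, counted from the separated molecules, by 4.2 kcal/mol, both in electronic energy in the gas phase. Set against B3LYP-D3(BJ)/def2-SVP, ωB97X-D/6-311+G(d,p)//B3LYP-D3(BJ)/def2-SVP raises the barrier, counted from the separated molecules, by 6.5 kcal/mol, both in electronic energy in the gas phase. Set against B3LYP-D3(BJ)/def2-SVP, ωB97X-D/def2-TZVP//B3LYP-D3(BJ)/def2-SVP raises the barrier, counted from the separated molecules, by 8.1 kcal/mol, both in electronic energy in the gas phase.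

Where does the step lead?

The step has a reaction energy in electronic energy between the minima at the two ends of the path at ωB97M-V/def2-TZVP//B3LYP-D3(BJ)/def2-SVP in the gas phase that comes to -39.7 kcal/mol.

The calculation also finds a reaction energy in electronic energy between the minima at the two ends of the path at B3LYP-D3(BJ)/def2-SVP in the gas phase that comes to -34.2 kcal/mol.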